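`F/[CH:4]=[CH:7]/[CH:3]=[CH2:1].COC(=O)C[CH:8]=[O:5]`

C4-C8 and C1-O5 are the two new bonds in `F/[CH:4]=[CH:7]/[CH:3]=[CH2:1].COC(=O)C[CH:8]=[O:5]>>COC(=O)C[C@H:8]1[C@@H:4](F)[CH:7]=[CH:3][CH2:1][O:5]1`. C8-O5 drops to a single bond. C4-C7 and C3-C1 each drop to a single bond as well, and C7-C3 rises to a double bond. Fluorine stays on C4, and the ester chain stays on C8. C8, C4, C7, C3, C1 and O5 close a ring of six atoms in the product. The step drawn here, read from left to right, is a hetero-Diels-Alder reaction of a diene with a heterodienophile. The saddle point is endo, and its reacting atoms form a ring of six atoms.

How high is that saddle point? And which of several numbers do I mean when I say "the barrier"? I need a convention before I can answer, so I fix one now: the level is ωB97M-V/def2-TZVP//B3LYP-D3(BJ)/def2-SVP in the gas phase, the energies are given in electronic energy and a barrier is counted from the separated molecules, unless something else is named. On that footing, the calculation places the saddle point at a barrier of 24.1 kcal/mol at ωB97M-V/def2-TZVP//B3LYP-D3(BJ)/def2-SVP in the gas phase, in electronic energy, above the separated molecules. That is my starting number.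

Now I keep the same saddle point and change only the kind of energy, one step at a time. I begin with the vibrational ground state, which brings me to a barrier of 26.4 kcal/mol at ωB97M-V/def2-TZVP//B3LYP-D3(BJ)/def2-SVP in the gas phase, in electronic energy with zero-point energy, above the separated molecules. Next I take the thermal terms. The enthalpy of activation is the enthalpy of the saddle point minus the enthalpy of the separated molecules. For this step I write down a barrier of 25.2 kcal/mol at ωB97M-V/def2-TZVP//B3LYP-D3(BJ)/def2-SVP in the gas phase, in enthalpy, above the separated molecules. Then I go to free energy, and the climb stands at a barrier of 40.8 kcal/mol at ωB97M-V/def2-TZVP//B3LYP-D3(BJ)/def2-SVP in the gas phase, in free energy (harmonic, 1 atm), above the separated molecules. I treat the low modes next, and I arrive at a barrier of 41.0 kcal/mol at ωB97M-V/def2-TZVP//B3LYP-D3(BJ)/def2-SVP in the gas phase, in free energy (low modes after Grimme, 1 atm), above the separated molecules. Now I change the standard state. The harmonic route gives a barrier of 38.9 kcal/mol at ωB97M-V/def2-TZVP//B3LYP-D3(BJ)/def2-SVP in the gas phase, in free energy (harmonic, 1 M), above the separated molecules. The route with the treated low modes gives a barrier of 39.1 kcal/mol at ωB97M-V/def2-TZVP//B3LYP-D3(BJ)/def2-SVP in the gas phase, in free energy (low modes after Grimme, 1 M), above the separated molecules.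

That closes this line of questions, and I open a second one. I keep the geometries and change the level. On the geometries optimised at B3LYP-D3(BJ)/def2-SVP, the saddle point's and those of the minima on both sides, the barrier in electronic energy above the separated molecules in the gas phase comes to 17.6 kcal/mol at B3LYP-D3(BJ)/def2-SVP, 19.0 kcal/mol at M06-2X/6-31G(d), 16.1 kcal/mol at PBE0-D3(BJ)/def2-SVP, 24.7 kcal/mol at ωB97X-D/6-311+G(d,p) and 24.1 kcal/mol at ωB97M-V/def2-TZVP. I take each level against the one that made the geometries. In the first comparison, going from B3LYP-D3(BJ)/def2-SVP to M06-2X/6-31G(d)//B3LYP-D3(BJ)/def2-SVP, in electronic energy in the gas phase, raises the barrier, counted from the separated molecules, by 1.4 kcal/mol. In the second, going from B3LYP-D3(BJ)/def2-SVP to PBE0-D3(BJ)/def2-SVP//B3LYP-D3(BJ)/def2-SVP, in electronic energy in the gas phase, lowers the barrier, counted from the separated molecules, by 1.5 kcal/mol. In the third, going from B3LYP-D3(BJ)/def2-SVP to ωB97X-D/6-311+G(d,p)//B3LYP-D3(BJ)/def2-SVP, in electronic energy in the gas phase, raises the barrier, counted from the separated molecules, by 7.1 kcal/mol.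

One question is left: where does the step lead?

The step shows a -21.4 kcal/mol reaction energy at B3LYP-D3(BJ)/def2-SVP in the gas phase, in electronic energy, between the minima at the two ends of the path.

The path carries a -24.3 kcal/mol reaction energy at ωB97M-V/def2-TZVP//B3LYP-D3(BJ)/def2-SVP in the gas phase, in electronic energy, between the minima at the two ends of the path.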